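How do I get from these two structures to a figure for the step as a whole?

Start with the groups on and next to the reacting atoms, in the step as drawn: `CC(=O)[N-:3][N+:7](C)=[CH2:4].C[C:1]#[C:5]CC#N>>CC(=O)[N:3]1[N:7](C)[CH2:4][C:5](CC#N)=[C:1]1C`.

As drawn, from left to right, this step is a 1,3-dipolar cycloaddition of an azomethine imine to an alkyne.

The azomethine imine, `[CH2:4]=[N+:7](C)[N-:3]C(C)=O`, carries a negative formal charge on N3, which bears an acetyl group, and a positive formal charge on N7, which bears a methyl group and is doubly bonded to the methylene end, C4. The alkyne is `C[C:1]#[C:5]CC#N`. Its triple bond is C5-C1, with a methyl group on C1 and a cyanomethyl group on C5, so one methylene stands between C5 and the cyano group.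

Two bonds are new on the product side. C4-C5 forms between the methylene end and the alkyne carbon that bears the cyanomethyl group, and N3-C1 forms between the acetylated nitrogen and the alkyne carbon that bears the methyl group. C4-N7 drops to a single bond, and C5-C1 drops to a double bond. No bond is gone outright, and the formal charges on N3 and N7 are absent from the product side. The product, `CC(=O)N1C(C)=C(CC#N)CN1C`, is one molecule with a five-membered ring that holds two adjacent nitrogens and one carbon-carbon double bond.

The two reaction energies told here are taken between the separate, relaxed molecules of the two sides, as the product side's energy less the reactant side's; a single level serves throughout, B3LYP-D3(BJ)/def2-SVP in the gas phase, for geometries and harmonic frequencies too; in this class two molecules become one; each species counts as an ideal gas at 1 atm, 298.15 K.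

This step's reaction energy: -65.6 kcal/mol in electronic energy, -46.1 kcal/mol in free energy; the correction is +19.5 kcal/mol.

Two molecules end as one, so free motion has turned into vibration: the entropy term alone comes to +16.5 kcal/mol; the remaining +3.0 kcal/mol of the correction comes from zero-point energy and thermal enthalpy.

Over 22,021 computed steps of every class in which two molecules become one (up to 28 non-hydrogen atoms), the corrections centre on a median of +18.1 kcal/mol, with four in five between +16.1 kcal/mol and +19.7 kcal/mol; where no class is known, add 18.1 kcal/mol to the electronic reaction energy and keep a margin of 2.0 kcal/mol. That count is mostly of cycloadditions, though, and a whole class of any kind can lie outside its margin, often at about 15 kcal/mol.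

Set apart as this class, 137 counted steps show a median correction of +18.1 kcal/mol, with +16.6 kcal/mol to +19.4 kcal/mol for four in five; the step told here stands over that range.

The finer rule puts the reaction energy in free energy of a further step of the class at its electronic reaction energy plus 18.1 kcal/mol, margin 1.5 kcal/mol, as far as that range reaches from the median; both margins are on the correction between the two kinds of energy, neither on the level's own error.

On this step, by the count of molecules alone, -65.6 kcal/mol plus 18.1 kcal/mol gives -47.5 kcal/mol, 1.4 kcal/mol from the computed -46.1 kcal/mol: inside the count's margin of 2.0 kcal/mol.

The class's rule, worked likewise: -65.6 kcal/mol plus 18.1 kcal/mol gives -47.5 kcal/mol, 1.4 kcal/mol from the computed -46.1 kcal/mol, inside the class's margin of 1.5 kcal/mol; the two estimates are equally close; a step beyond the end of the class's range that lies nearer the median can still lie inside the class's margin, which is that range's longer side.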